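Let us begin with a plain question: which bonds form and which bonds break? We write the first reaction on the left of the board: `C=[C:7](N)[CH:8]([OH:3])[C:10](C)=[CH2:4]>>C=[C:7](N)[C:10](C)([CH3:4])[CH:8]=[O:3]`. We read the starting molecule from its middle. C8 is a carbon with one hydrogen, and it bears a hydroxyl group made of O3 and H3. C8 is bonded to C7, a carbon that carries an amino group and a double bond to a terminal methylene group. C8 is also bonded to C10, which carries a methyl group and a double bond to the methylene carbon C4. So we have an alcohol flanked by two alkene units, one with nitrogen on it and one with a methyl group on it.

Now we go through the changes one by one. C4-H3 forms, and C7-C10 forms. O3-H3 breaks, and C8-C7 breaks. C8-O3 rises to a double bond, and C10-C4 drops to a single bond. That makes two bonds that form and two that break, and the reacting atoms form a ring of six atoms at the transition state. We read the result off the right-hand side. H3 has left the oxygen and now sits on C4, which has turned from a methylene end into a methyl group. The whole aminovinyl unit, held through C7, has moved from C8 to the neighbouring carbon C10. C10 now has four carbon neighbours: two methyl groups, C7 and C8. C8 and O3 make up an aldehyde group that the starting molecule did not have, and the alcohol is gone. The alkene on C7 and its amino group come through unchanged as drawn.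

On the right of the board we write the second reaction: `C[C@@H]1[C@H](C)[C@@H:11]1[C:6]#[N:2]>>C[C@@H]1[C@H](C)[C@@H:11]1[N+:2]#[C-:6]`. The carbon skeleton is a ring of three carbons. Two of the ring carbons bear a methyl group each, and the third, C11, bears a cyano group, carbon C6 triply bonded to nitrogen N2. The list of changes here has two entries. C11-C6 breaks, and C11-N2 forms. One bond forms and one breaks. The two-atom unit stays triply bonded as drawn, but it is now held to the ring through its nitrogen end. In the product N2 carries a formal positive charge and C6 a formal negative charge, where the starting nitrile has no formal charges at all. The ring, its two methyl groups and the three stereocentres are drawn the same on both sides.

Where are the two alike, read off the board? In each, a carbon-carbon bond to a migrating group is given up and a new bond takes its place: in the first reaction the group lands on a neighbouring carbon of the skeleton, in the second reaction the group turns round and binds through its other atom. Where do they part? The first reaction is open-chain and holds oxygen and an amino nitrogen; the second holds a ring and a cyano group. The first reaction turns an alcohol into an aldehyde and uses up one alkene; the second keeps its triple bond and creates a pair of formal charges. We note one thing on the board: in the first reaction a hydrogen is among the atoms whose bonds form or break, in the second reaction none is; both start from one molecule and end as one.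

How high is each barrier, and what happens to it on the way from electronic energy to free energy? All barriers here stand at ωB97M-V/def2-TZVP on geometries from B3LYP-D3(BJ)/def2-SVP in the gas phase; each barrier is counted from the minimum at the reactant end of the path. The frequencies at B3LYP-D3(BJ)/def2-SVP give the zero-point and thermal terms; the temperature is 298.15 K. From electronic energy to free energy, the first reaction's barrier in kcal/mol reads 62.7, 58.2 (zero-point energy added), 57.9 (enthalpy), 58.5 (free energy, harmonic, 1 atm), 58.4 (free energy, low modes after Grimme, 1 M). For the second reaction, in kcal/mol: 61.1 in electronic energy, 59.2 with zero-point energy, 59.2 as an enthalpy, 59.4 as a free energy (harmonic, 1 atm), 59.4 as a free energy (low modes after Grimme, 1 M).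

We go along the two rows step by step, beginning with the zero-point energy. In the calculation, adding zero-point energy moves the first reaction's barrier by -4.5 kcal/mol and the second reaction's by -1.9 kcal/mol: the first reaction's step is the lower by 2.6 kcal/mol. What does the step from enthalpy to free energy do? Going from enthalpy to free energy (harmonic, 1 atm) moves the first reaction's barrier by +0.6 kcal/mol and the second's by +0.2 kcal/mol: about the same step in both. How do these zero-point steps sit among those of other computed reactions of the same sort? -4.5 kcal/mol is the first reaction's zero-point step; the 2,905 computed reactions from one molecule with a hydrogen among the atoms whose bonds form or break have a median of -3.7 kcal/mol, with the first tenth at -5.5 kcal/mol and the last at -2.6 kcal/mol: it lies between the two tenths. Among the 4,114 computed reactions from one molecule with no hydrogen among the atoms whose bonds form or break the zero-point step has a median of -1.8 kcal/mol and its first and last tenth at -3.3 kcal/mol and -0.8 kcal/mol: the second reaction's, -1.9 kcal/mol, lies between these two tenths. One step in the rows is left, the change of standard state. A move of the standard state from 1 atm to 1 M changes neither free-energy barrier: one species goes in and one saddle point comes out in each reaction. Which barrier stands above the other at each end of the rows? In the computed numbers, the first reaction's barrier is the higher by 1.6 kcal/mol in electronic energy and the lower by 1.0 kcal/mol in free energy (low modes after Grimme, 1 M): the two have changed places. How common is such a pairing of zero-point steps? As in 82 of 100 pairs of this kind, the reaction with a hydrogen among the atoms whose bonds form or break has the lower zero-point step.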